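`CC/[CH:5]=[CH:9]/[CH:2]=[CH2:7].FC[CH:4]=[O:8]`

Both reactions share the same partner, `[O:8]=[CH:4]CF`, with its carbon-oxygen double bond between C4 and O8. Both also share a chain of four carbons, running C5, C9, C2, C7, with C5-C9 and C2-C7 drawn as double bonds. I commit to the bond changes as drawn. C5-C4 forms. C7-O8 forms. C9-C2 rises to a double bond. C5-C9, C2-C7 and C4-O8 each drop to a single bond. A ring of six atoms closes, with O8 inside it. I write both reactions out to keep the labels straight. With the ethyl group: `CC/[CH:5]=[CH:9]/[CH:2]=[CH2:7].FC[CH:4]=[O:8]>>CC[C@@H:5]1[CH:9]=[CH:2][CH2:7][O:8][C@H:4]1CF`. With hydrogen: `[CH2:5]=[CH:9][CH:2]=[CH2:7].FC[CH:4]=[O:8]>>FC[C@@H:4]1[CH2:5][CH:9]=[CH:2][CH2:7][O:8]1`.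

Now the one change. The group on C5 is ethyl in one member and hydrogen in the other. C5 is an atom that gains a bond. The change sits right on a reacting atom.

I have three questions. What happens to the barrier? What happens to the new bonds? What happens to the charge on C5?

Barrier first. I fix the convention: what follows is electronic energy at ωB97M-V/def2-TZVP on geometries from B3LYP-D3(BJ)/def2-SVP in the gas phase, with each barrier counted from the separated molecules, wherever nothing else is named. The members are compared by their exo transition states, and the endo ones are left out. In the calculation, going from the hydrogen member to the ethyl member raises the barrier in electronic energy above the separated molecules at ωB97M-V/def2-TZVP//B3LYP-D3(BJ)/def2-SVP in the gas phase by 2.0 kcal/mol, from 24.0 kcal/mol to 26.0 kcal/mol.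

Now I look at each transition state. I start at the carbon that carries the change. How far has C5-C4 come in each member? And C7-O8, at the other end of the chain? I need the terms for that: charges are IAO charges and bond orders are Wiberg bond orders in the IAO basis, at B3LYP-D3(BJ)/def2-SVP. The two members are about the same in the share of its change in bond order that C5-C4 has made, the share of its change in bond order that C7-O8 has made and the charge on C7, all at the transition state.

The atom itself comes next. The charge on C5 at the transition state of the hydrogen member, -0.29 e, is more negative than that at the transition state of the ethyl member, -0.14 e.

The two reacting atoms of the partner are next. Its carbon appears as C4 with a charge of 0.15 e at the transition state of the hydrogen member, beside C4 with a charge of 0.13 e at the transition state of the ethyl member. Its oxygen appears as O8 with a charge of -0.45 e at the transition state of the hydrogen member, beside O8 with a charge of -0.43 e at the transition state of the ethyl member.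

Where does the saddle point stand on the path? The transition state is central in both members.

And where does the step end? The reaction energy in electronic energy between the separate, relaxed molecules of the two sides at ωB97M-V/def2-TZVP//B3LYP-D3(BJ)/def2-SVP in the gas phase for the ethyl member, -26.8 kcal/mol, is higher than that for the hydrogen member, -29.8 kcal/mol.

I go back to the barriers once more: the barrier in electronic energy above the separated molecules at B3LYP-D3(BJ)/def2-SVP in the gas phase for the hydrogen member, 18.1 kcal/mol, and that for the ethyl member, 19.1 kcal/mol, are about the same.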